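What does it cost to carry one hydrogen from a methyl group over to the carbon at the other end of a nitrile imine? Here is the step as drawn: `N#CC[C:10]#[N+:9][N-:6][C:1]1=[C:8]([CH3:3])CCC1>>N#CC/[CH:10]=[N:9]/[N:6]=[C:1]1/CCC[C:8]1=[CH2:3]`. The step drawn here, read from left to right, is a [1,6] shift of hydrogen from a methyl group, cis to the dipole on the far carbon of the vinyl group, to the nitrile carbon of an N-vinyl nitrile imine, giving an azine. This shift is one of two rival steps of this nitrile imine, and this calculation does not show it to beat the other, ring closure to a 4H-pyrazole.

Start with the drawing. The five-membered ring holds a double bond between C1 and C8. C1 carries N6, and C8 carries the methyl carbon C3, which holds H3. From N6 the chain runs through N9 to C10, and C10 bears a methylene group with a cyano group on it. One bond forms, H3-C10, and one breaks, H3-C3. The drawing also demands changes along the skeleton: C3-C8 rises to a double bond, C8-C1 drops to a single bond, C1-N6 rises to a double bond, and N9-C10 drops from a triple to a double bond.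

When H3 sits between C3 and C10, how far is it from each? Has one bond moved on further than the other? Does the hydrogen carry charge across with it? Bond orders are Wiberg bond orders in the IAO basis and charges are IAO charges, at B3LYP-D3(BJ)/def2-SVP.

The methyl group starts with an H3-C3 distance of 1.10 Å at the reactant end of the path. The saddle point, which has a single imaginary frequency of 1308i cm-1, shows lengths of 1.38 Å for H3-C10 and 1.35 Å for H3-C3 at the transition state. Between those atoms the calculation has a bond order of 0.43 for H3-C10 and a bond order of 0.49 for H3-C3. Against the two ends of the path, H3-C10 stands at 47% of its change in bond order, and H3-C3 stands at 48% of its change in bond order. At the transition state, H3-C3 and H3-C10 are about equally far along, and the transition state is central. Along the skeleton, the saddle point carries a bond order of 1.28 for C3-C8 at the transition state, a bond order of 1.45 for C8-C1 and a bond order of 1.30 for C1-N6. The path has a single stage.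

What of the hydrogen itself? Its charge stands at 0.14 e on H3 at the reactant end of the path and 0.13 e on H3 at the transition state.

Now the price of the trip. The setting, unless another is named: enthalpy, ωB97X-D/def2-TZVP//B3LYP-D3(BJ)/def2-SVP, the gas phase, with a barrier measured from the minimum at the reactant end of the path. Getting H3 across takes a 21.6 kcal/mol barrier above the minimum at the reactant end of the path, in enthalpy at ωB97X-D/def2-TZVP//B3LYP-D3(BJ)/def2-SVP in the gas phase. Does a polar medium move that figure? Going from the gas phase to the SMD (solvation model based on density) continuum model of acetonitrile at B3LYP-D3(BJ)/def2-SVP, in electronic energy, moves the barrier, counted from the reactant at its lowest located minimum, by 0.0 kcal/mol: the two values count as about the same. And where does it all finish? The step ends with a reaction energy that comes to -27.8 kcal/mol between the minima at the two ends of the path, in enthalpy at ωB97X-D/def2-TZVP//B3LYP-D3(BJ)/def2-SVP in the gas phase.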